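The forecaster could see the two drawn reactants, the drawn product and the list of bonds that change; no length, energy, charge or bond order from the calculation was available to it. The labelled reaction is `CC[C:1]#[N+:3][O-:6].C[C:7](F)=[CH2:8]>>CC[C:1]1=[N:3][O:6][C@:7](C)(F)[CH2:8]1`. To fix the names, partner A is `CC[C:1]#[N+:3][O-:6]`, which bears C1, N3 and O6, and partner B is `[CH2:8]=[C:7](C)F`, which bears C7 and C8. In partner A the carbon C1 carries an ethyl group and is drawn with a triple bond to N3, which bears a formal positive charge, while O6 bears a formal negative charge. In partner B the carbon C7 carries a methyl group and a fluorine, and C8 is a methylene end. The product `CC[C:1]1=[N:3][O:6][C@:7](C)(F)[CH2:8]1` contains a ring of five atoms. C1-C8 forms and O6-C7 forms, while C1-N3 drops to a double bond and C8-C7 drops to a single bond.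

From these structures the forecaster reasoned toward a barrier. It reasoned that partner A is linear and, mistakenly, that it would have to bend only slightly on the way to the ring; in fact partner A must bend strongly to fit into that ring. The forecaster judged partner B to be a good partner for such an addition. It thought that the fluorine would push the frontier orbitals of partner B one way and that the methyl group would push them the other way. The net electronic effect of the two groups was expected to be small, so the forecaster expected an easy climb from the complex of the two partners. For the geometry, the forecaster expected C1-C8 to be the shorter of the two forming bonds at the saddle point. It argued that C1-C8 joins two carbons at the unsubstituted end of partner B. The forecaster assumed that O6-C7 would be the weaker bond in the product and that it would therefore be the longer contact. Both contacts were expected to be long still, and the forecaster pictured the alkene carbons as almost flat. On the position of the saddle point the forecaster expected an early one, which it thought should go with a release of energy in the ring closure.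

The geometry comes first. In the optimised saddle point the reacting atoms form a ring of five atoms, and the carbon-carbon contact appears as C1-C8 measuring 2.21 Å at the transition state. The forecast of 2.20 Å for C1-C8 came out 0.01 Å too short, which counts as a hit. The carbon-oxygen contact of the same structure has O6-C7 measuring 2.39 Å. On this second distance, the forecast of 2.40 Å for O6-C7 came out 0.01 Å too long, which counts as a hit. For scale, the closed ring shows C1-C8 measuring 1.51 Å at the product end of the path and O6-C7 measuring 1.41 Å.

The next question is how high the saddle point stands. For the energies, the level is ωB97M-V/def2-TZVP//B3LYP-D3(BJ)/def2-SVP in the gas phase and the energies are given in electronic energy, unless something else is named; a barrier is counted from the complex of the two partners. The ring closure comes with a -52.0 kcal/mol reaction energy in electronic energy between the minima at the two ends of the path at ωB97M-V/def2-TZVP//B3LYP-D3(BJ)/def2-SVP in the gas phase. Two other functionals on the same geometries give a sense of the spread among methods: one finds a barrier of 17.3 kcal/mol in electronic energy above the complex of the two partners at PBE0-D3(BJ)/def2-SVP//B3LYP-D3(BJ)/def2-SVP in the gas phase. Another finds a barrier of 20.2 kcal/mol in electronic energy above the complex of the two partners at M06-2X/6-31G(d)//B3LYP-D3(BJ)/def2-SVP in the gas phase. The reference calculation arrives at a barrier of 19.7 kcal/mol in electronic energy above the complex of the two partners at ωB97M-V/def2-TZVP//B3LYP-D3(BJ)/def2-SVP in the gas phase. Regarding that height, the blind forecast of 13.0 kcal/mol for the barrier in electronic energy above the complex of the two partners at ωB97M-V/def2-TZVP//B3LYP-D3(BJ)/def2-SVP in the gas phase came out 6.7 kcal/mol too low.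

What remains is how far the electronic reorganisation has come at the saddle point. As a convention, the charges are IAO charges and the bond orders are of Wiberg's kind, in the IAO basis, at B3LYP-D3(BJ)/def2-SVP. The course of the path is simple: along the path the bonds change in one stage. By the bond orders, C1-C8 has covered 29% of the way to its product bond order at the transition state, and O6-C7 has covered 19% of the way to its product bond order. For the pair, the two forming bonds have made 24% of their change in bond order on average. The bonds inside the partners are described by a C1-N3 bond order of 2.12, a C8-C7 bond order of 1.60 and an N3-O6 bond order of 1.38. Charge moves between the molecules as well: partner A has taken up 0.04 e of charge at the transition state. As to where on the path this structure lies, the blind forecast that the transition state would be early holds: the saddle point is early.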